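I start from the drawing: `COCc1cccc[n:8]1.C=C[CH2:6][Cl:4]>>C=C[CH2:6][n+:8]1ccccc1COC.[Cl-:4]`. The first molecule is a pyridine ring. Its nitrogen, N8, has a methoxymethyl group on the ring carbon next to it. The second molecule is allyl chloride. Its methylene carbon, C6, carries Cl4 on one side and a vinyl group on the other. On the right, N8 has a formal positive charge and also carries the allyl group, and Cl4 stands alone as chloride. So N8-C6 forms and C6-Cl4 breaks. Two neutral molecules go in, and a cation and an anion come out.

The step drawn here, read from left to right, is a Menshutkin-type alkylation of an azine at nitrogen by an alkyl halide.

What should the structures lead me to expect? The forecaster reasoned that the barrier would arise mostly from building charge separation before the ions are stabilised. The forecaster thought that the vinyl group would lower the barrier through conjugation with C6. It reasoned that chloride as a moderate leaving group would keep the barrier from becoming very small. The forecaster expected the methoxymethyl group beside N8 to raise the barrier by getting in the way of the approach to C6. The forecaster judged that the reaction should release some energy, since the new nitrogen-carbon bond would be strong while the separation of the ions would be only moderately favourable.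

Now I need a yardstick. What follows is electronic energy at ωB97M-V/def2-TZVP on geometries from B3LYP-D3(BJ)/ma-def2-SVP (with p functions on hydrogen) in a conductor-like polarizable continuum model of acetonitrile wherever nothing else is named, with each barrier counted from the separated molecules; the geometries were optimised in that medium too.

I begin with the bare electronic energy. The calculation gives an 18.6 kcal/mol barrier in electronic energy above the separated molecules at ωB97M-V/def2-TZVP//B3LYP-D3(BJ)/ma-def2-SVP (with p functions on hydrogen) in a conductor-like polarizable continuum model of acetonitrile. The blind forecast of 23.0 kcal/mol for the barrier in electronic energy above the separated molecules at ωB97M-V/def2-TZVP//B3LYP-D3(BJ)/ma-def2-SVP (with p functions on hydrogen) in a conductor-like polarizable continuum model of acetonitrile was 4.4 kcal/mol too high.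

I commit to that saddle point and change only the kind of energy. Zero-point energy is my next stop. Here I get an 18.9 kcal/mol barrier in electronic energy with zero-point energy above the separated molecules at ωB97M-V/def2-TZVP//B3LYP-D3(BJ)/ma-def2-SVP (with p functions on hydrogen) in a conductor-like polarizable continuum model of acetonitrile. Enthalpy is the stop after that. Next comes a 19.2 kcal/mol barrier in enthalpy above the separated molecules at ωB97M-V/def2-TZVP//B3LYP-D3(BJ)/ma-def2-SVP (with p functions on hydrogen) in a conductor-like polarizable continuum model of acetonitrile.

Free energy is the big step on this ladder. The harmonic treatment yields a 29.6 kcal/mol barrier in free energy (harmonic, 1 atm) above the separated molecules at ωB97M-V/def2-TZVP//B3LYP-D3(BJ)/ma-def2-SVP (with p functions on hydrogen) in a conductor-like polarizable continuum model of acetonitrile. Going from electronic energy to free energy (harmonic, 1 atm) at B3LYP-D3(BJ)/ma-def2-SVP (with p functions on hydrogen) in a conductor-like polarizable continuum model of acetonitrile raises the barrier, counted from the separated molecules, by 11.0 kcal/mol. I now switch the treatment of the low modes. Then I have a 31.1 kcal/mol barrier in free energy (low modes after Grimme, 1 atm) above the separated molecules at ωB97M-V/def2-TZVP//B3LYP-D3(BJ)/ma-def2-SVP (with p functions on hydrogen) in a conductor-like polarizable continuum model of acetonitrile.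

One choice remains. The standard state fixes the reference pressure or concentration at which the free energy of each dissolved species is quoted. I change that reference now. The harmonic route then gives a 27.7 kcal/mol barrier in free energy (harmonic, 1 M) above the separated molecules at ωB97M-V/def2-TZVP//B3LYP-D3(BJ)/ma-def2-SVP (with p functions on hydrogen) in a conductor-like polarizable continuum model of acetonitrile. The route with low modes after Grimme gives a 29.2 kcal/mol barrier in free energy (low modes after Grimme, 1 M) above the separated molecules at ωB97M-V/def2-TZVP//B3LYP-D3(BJ)/ma-def2-SVP (with p functions on hydrogen) in a conductor-like polarizable continuum model of acetonitrile.

Now the starting point. Everything so far begins at the separated molecules. But the two partners also form a complex, and I can count from there. From that complex the calculation has a 22.2 kcal/mol barrier in electronic energy above the complex of the two partners at ωB97M-V/def2-TZVP//B3LYP-D3(BJ)/ma-def2-SVP (with p functions on hydrogen) in a conductor-like polarizable continuum model of acetonitrile. The harmonic count from the same complex comes out as a 22.7 kcal/mol barrier in free energy (harmonic, 1 atm) above the complex of the two partners at ωB97M-V/def2-TZVP//B3LYP-D3(BJ)/ma-def2-SVP (with p functions on hydrogen) in a conductor-like polarizable continuum model of acetonitrile.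

How far apart do the two zeros lie? Counted from the complex of the two partners the barrier in electronic energy at B3LYP-D3(BJ)/ma-def2-SVP (with p functions on hydrogen) in a conductor-like polarizable continuum model of acetonitrile is 4.6 kcal/mol higher than counted from the separated molecules. One caution: in a basis of this size each partner borrows the other's basis functions once the two are close, which lowers the complex and the transition state by a few kcal/mol against the separated molecules (basis-set superposition).

Where does the step lead? The path shows a -18.4 kcal/mol reaction energy in electronic energy between the minima at the two ends of the path at B3LYP-D3(BJ)/ma-def2-SVP (with p functions on hydrogen) in a conductor-like polarizable continuum model of acetonitrile. It also shows a -11.3 kcal/mol reaction energy in electronic energy between the minima at the two ends of the path at ωB97M-V/def2-TZVP//B3LYP-D3(BJ)/ma-def2-SVP (with p functions on hydrogen) in a conductor-like polarizable continuum model of acetonitrile. The two sides give a -9.2 kcal/mol reaction energy in electronic energy between the separate, relaxed molecules of the two sides at ωB97M-V/def2-TZVP//B3LYP-D3(BJ)/ma-def2-SVP (with p functions on hydrogen) in a conductor-like polarizable continuum model of acetonitrile. The blind forecast of -6.0 kcal/mol for the reaction energy in electronic energy between the separate, relaxed molecules of the two sides at ωB97M-V/def2-TZVP//B3LYP-D3(BJ)/ma-def2-SVP (with p functions on hydrogen) in a conductor-like polarizable continuum model of acetonitrile was 3.2 kcal/mol too high.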